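`O=[C:8]=[CH:5]C(F)(F)F.COC(=O)OC[CH:9]=[O:3]>>COC(=O)OC[C@@H:9]1[C@H:5](C(F)(F)F)[C:8](=O)[O:3]1`

`O=[C:8]=[CH:5]C(F)(F)F.CC(C)(C)OC[CH:9]=[O:3]>>CC(C)(C)OC[C@@H:9]1[C@H:5](C(F)(F)F)[C:8](=O)[O:3]1`

The pair shown is made of two reactions of a single class: each time, from left to right as drawn, a [2+2] cycloaddition of a ketene with a carbonyl compound to a beta-lactone.

The methoxycarbonyloxy member and the tert-butoxy member start from the same ketene, in which C5 carries the trifluoromethyl group and a hydrogen and is double-bonded to C8, while C8 is also double-bonded to an unlabelled oxygen atom. The second molecule on each left-hand side is an aldehyde, with a double bond between C9 and O3 and a methylene carbon attached to C9. Each right-hand side is one molecule, a beta-lactone with a four-membered ring. Two bonds form in both members: C5-C9 and C8-O3. C5-C8 drops to a single bond, and C9-O3 drops to a single bond. The ring runs from C5 through C8, O3 and C9 back to C5, and the unlabelled oxygen atom on C8 remains as the lactone carbonyl oxygen. Every atom of the left-hand side is found on the right-hand side. The one group changed is attached to the methylene carbon: a methoxycarbonyloxy group in the one member, a tert-butoxy group in the other, each bound through an oxygen atom. That methylene carbon lies between the group and C9 on both sides of each reaction. The group therefore stands on no atom whose bonds change and next to none; it sits further off, linked to C9 through the methylene carbon.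

A difference of 1.0 kcal/mol or less is too close to call; above that, the lower reaction energy is the more negative or less positive one; the reaction energies compared are electronic ones, for the gas phase; right-hand side less left-hand side, taken between the separate, relaxed molecules of the two sides: that is either member's reaction energy; structures are not part of the comparison: reactants and products are those optimised at B3LYP-D3(BJ)/def2-SVP for both levels.

The reaction energies at B3LYP-D3(BJ)/def2-SVP are -32.4 kcal/mol (the methoxycarbonyloxy member) and -34.6 kcal/mol (the tert-butoxy member); the two differ by 2.2 kcal/mol, with the tert-butoxy member the lower.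

The methoxycarbonyloxy member's reaction energy at B3LYP-D3(BJ)/def2-TZVP amounts to -25.2 kcal/mol, the tert-butoxy member's to -25.9 kcal/mol: a difference of 0.7 kcal/mol, too close to call.

Run the tert-butoxy member's reaction forwards and the methoxycarbonyloxy member's backwards, on paper: the energy of that exchange is the tert-butoxy member's reaction energy less the methoxycarbonyloxy member's.

Between B3LYP-D3(BJ)/def2-SVP and B3LYP-D3(BJ)/def2-TZVP the shifts in reaction energy are +7.2 kcal/mol for the methoxycarbonyloxy member, +8.7 kcal/mol for the tert-butoxy member; that takes the difference from -2.2 kcal/mol to -0.7 kcal/mol: a change of 1.5 kcal/mol.

From 357 reactions of this class 461 pairs were formed and counted: the median shift of a reaction energy is 6.2 kcal/mol in size, the median change of a difference 0.4 kcal/mol; eight in ten differences change by 1.1 kcal/mol or less; for the 393 pairs that can be ranked at B3LYP-D3(BJ)/def2-SVP, the ranking at B3LYP-D3(BJ)/def2-TZVP is the same in 382, reversed in none and too close to call in 11; this pair is one of the pairs counted for the class.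

If a pair is a new one of this class, no correction is applied: the difference at B3LYP-D3(BJ)/def2-SVP is taken over at B3LYP-D3(BJ)/def2-TZVP, and eight times out of ten that misses by 1.1 kcal/mol or less; of the 393 ranked pairs the ranking survives in 382; for a single reaction energy the median shift is 6.2 kcal/mol: at least twice a difference's 0.4 kcal/mol; whether either level is right in itself, these counts do not say.

Held against that rule, this pair's difference changes by 1.5 kcal/mol, outside the rule's 1.1 kcal/mol; at B3LYP-D3(BJ)/def2-SVP the lower reaction energy belongs to the tert-butoxy member; at B3LYP-D3(BJ)/def2-TZVP the call is too close.

How often such an estimate holds was counted on some computed cases of the class; for further cases it may hold less often.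

With the geometries unchanged, a better level, ωB97M-V/def2-TZVP, gives reaction energies of -31.9 kcal/mol for the methoxycarbonyloxy member and -33.1 kcal/mol for the tert-butoxy member.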